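Two bonds have to be made and one broken, and the labels in `c1(ccc(F)cc1)/[N:10]=[CH:7]/c1ccc2C(=O)C=C(C(c2n1)=O)N.[C:3]([OH:2])([C@H]1[N:9](CCC1)/[CH:11]=[CH:8]/C)=O>>c1([NH:10][C@H:7](c2nc3C(C(=CC(c3cc2)=O)N)=O)[C@H:8](/[CH:11]=[N+:9]2/CCC[C@H]2[C:3]([O-:2])=O)C)ccc(cc1)F` name them. C7-C8 forms between the imine carbon of the substrate and the methyl-bearing carbon of the propanal proline enamine. N10-H2 forms at the imine nitrogen. H2-O2 breaks in the acid group of the enamine. As drawn, C11-C8 drops to a single bond, N9-C11 turns into a double bond, and C7-N10 drops to a single bond. In the product N9, a member of the five-membered ring, carries a formal positive charge and O2 a formal negative one. The step is an addition of a proline enamine to an imine.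

How high does the saddle point of this step stand? Is there one number for that height, or several, and what separates them? For an answer, the scale is gas-phase electronic energy, from the separate molecules, where nothing else is named. Behind the coordinates and energies stands OrbMol v2 (a neural network potential). The computation yields a barrier of 4.2 kcal/mol, in electronic energy, above the separated molecules. The path was followed from one initial conformer.

What becomes of this figure when the kind of energy changes? In the treatment of low modes after Grimme, each vibration's entropy lies between that of a harmonic oscillator and that of a free rotor, the softer vibrations lying closer to the rotor, while zero-point energy and enthalpy stay harmonic. On the scale of free energy (298 K and 1 atm, low modes after Grimme), the barrier counted from the separate molecules lies 15.3 kcal/mol above its value in electronic energy. The step then shows a barrier of 19.5 kcal/mol, in free energy, above the separated molecules.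

A second question is where the count begins. Two partners allow two starting points: the molecules apart, or the two held as one pair. The electronic barrier is 13.5 kcal/mol higher from the partners' complex than from the isolated molecules. Quoted in that way, the step has a barrier of 17.7 kcal/mol, in electronic energy, above the partners' complex. In free energy it has a barrier of 17.4 kcal/mol, in free energy, above the complex of the two partners.

What remains is where the step leads. The step has a -5.6 kcal/mol reaction energy, in electronic energy, from start to end of the path (from the complex, not from the isolated molecules). The potential was built to copy ωB97M-V in def2-TZVPD. To agree with DFT on steps of this kind, the energy of the saddle point was lowered by three tenths of a kcal/mol. Zero-point energy is left out of the electronic energies, while a hydrogen moves in this step.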